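Let us begin with what stands on the board. In `C/[CH:6]=[S+:4]/[O-:1]` the carbon C6 carries a methyl group and a hydrogen and is doubly bonded to S4, and S4 carries O1; the drawing puts a formal positive charge on S4 and a formal negative charge on O1. In `C[C:5]#[C:8]Br` the triple bond runs between C5, which bears a methyl group, and C8, which bears the bromine. So C6 and O1 are the two ends that can reach the alkyne, the two alkyne carbons bear different groups, and there are two ways to pair them.

In the bromo-bearing carbon at carbon path, `C/[CH:6]=[S+:4]/[O-:1].C[C:5]#[C:8]Br>>C[C@@H:6]1[S:4][O:1][C:5](C)=[C:8]1Br`, C6-C8 forms and O1-C5 forms, and `C[C:5]1=[C:8](Br)[C@H:6](C)[S:4][O:1]1` has the bromine on the ring carbon next to C6. In the bromo-bearing carbon at oxygen path, `C/[CH:6]=[S+:4]/[O-:1].C[C:5]#[C:8]Br>>C[C@H:6]1[S:4][O:1][C:8](Br)=[C:5]1C`, C6-C5 forms and O1-C8 forms, and `C[C:5]1=[C:8](Br)[O:1][S:4][C@@H:6]1C` has the bromine on the ring carbon next to O1. On both paths two new bonds form, C6-S4 drops to a single bond, and the triple bond of the alkyne becomes the double bond of a five-membered ring made of C6, S4, O1, C5 and C8.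

What can we say from these drawings alone? Here is how a forecaster reasoned from the structures. The forecaster reasoned that C6 would be the electron-rich end and would bond to the more electron-poor alkyne carbon. The forecaster judged that bromine would make C8 that carbon, and that the methyl group would make C5 less attractive. The forecaster argued that the other pairing would bring the methyl group on C6 directly against the methyl group on C5. The forecaster expected that the bromo-bearing carbon at carbon path would have the lower barrier. It guessed a figure for the gap between the two barriers.

Unless something else is named, an energy here is an electronic energy at ωB97M-V/def2-TZVP on geometries from B3LYP-D3(BJ)/def2-SVP in the gas phase, and a barrier is counted from the separated molecules. The blind forecast that the bromo-bearing carbon at carbon path would have the lower barrier holds: the barrier in electronic energy above the separated molecules at ωB97M-V/def2-TZVP//B3LYP-D3(BJ)/def2-SVP in the gas phase on the bromo-bearing carbon at carbon path, 19.8 kcal/mol, is lower than that on the bromo-bearing carbon at oxygen path, 23.9 kcal/mol. On the size of the gap, the blind forecast of 2.0 kcal/mol for the gap by which the bromo-bearing carbon at carbon path would lie below the other, both barriers taken in electronic energy above the separated molecules at ωB97M-V/def2-TZVP//B3LYP-D3(BJ)/def2-SVP in the gas phase, came out 2.1 kcal/mol too small.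

Now we walk each path to its saddle point, where the reacting atoms form a ring of five atoms. By bond order is meant the Wiberg bond order in the IAO basis, at B3LYP-D3(BJ)/def2-SVP. The optimised saddle point of the one path has lengths of 2.29 Å for C6-C8 and 2.19 Å for O1-C5 at the transition state of the bromo-bearing carbon at carbon path. C6-C8 stands at 31% of its change in bond order, and O1-C5 stands at 25% of its change in bond order. We turn to the partner structure, which has lengths of 2.32 Å for C6-C5 and 2.13 Å for O1-C8 at the transition state of the bromo-bearing carbon at oxygen path. C6-C5 stands at 31% of its change in bond order, and O1-C8 stands at 27% of its change in bond order. At the transition state of the bromo-bearing carbon at oxygen path, C6-C5 and O1-C8 are about equally far along. Looking at the two saddle points along their paths, the transition state is early in both paths.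

We set the two saddle points on one scale, and the barrier in electronic energy above the separated molecules at ωB97M-V/def2-TZVP//B3LYP-D3(BJ)/def2-SVP in the gas phase of the bromo-bearing carbon at oxygen path lies 4.1 kcal/mol above that of the bromo-bearing carbon at carbon path. The bromo-bearing carbon at carbon path is favoured over the bromo-bearing carbon at oxygen path, of the paths computed.

What about the two rings on the far side of the saddle points? The reaction energy in electronic energy between the separate, relaxed molecules of the two sides at ωB97M-V/def2-TZVP//B3LYP-D3(BJ)/def2-SVP in the gas phase on the bromo-bearing carbon at carbon path, -58.2 kcal/mol, is lower than that on the bromo-bearing carbon at oxygen path, -54.3 kcal/mol.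

Finally we go back to the method that supplied the geometries, where the barrier in electronic energy above the separated molecules at B3LYP-D3(BJ)/def2-SVP in the gas phase on the bromo-bearing carbon at oxygen path, 14.2 kcal/mol, is higher than that on the bromo-bearing carbon at carbon path, 9.7 kcal/mol.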